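`C[C:5]#[N+:4][N-:7]/[CH:8]=[N:3]/c1ccccc1F`

One bond has to be made, C5-N3, and none has to be broken. We write the step out on the board as `C[C:5]#[N+:4][N-:7]/[CH:8]=[N:3]/c1ccccc1F>>C[c:5]1[n:4][n:7][cH:8][n:3]1-c1ccccc1F`. As drawn, from left to right, this step is a ring closure of an N-imidoyl nitrile imine to a 4H-1,2,4-triazole.

Let us read the left side slowly. C5 carries the methyl group and stands in a triple bond to N4. N4 bears the formal positive charge and N7 the formal negative charge. N7 is joined by a single bond to C8, which carries one hydrogen, and C8 is joined by a double bond to N3. N3 carries the fluorophenyl ring. So we have an open run of five atoms, with C5 at one end and N3 at the other.

Now the right side. The product as drawn holds a five-membered ring. Walking round it we meet C5, N4, N7, C8 and N3, and the methyl group and the fluorophenyl ring stay where they were. Written with alternating bonds, the ring has double bonds at C5-N4 and N7-C8 and a single bond at C8-N3. The new bond C5-N3 closes the ring.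

Those are the structures; the rest we have to take from the energies and the bond orders along the path. Two conventions go on the board. Unless something else is named, an energy here is an electronic energy at B3LYP-D3(BJ)/def2-SVP in the gas phase and a barrier is counted from the minimum at the reactant end of the path. Bond orders are Wiberg bond orders in the IAO basis.

How high is the climb to the transition state? The calculation gives a barrier of 3.7 kcal/mol above the minimum at the reactant end of the path, in electronic energy at B3LYP-D3(BJ)/def2-SVP in the gas phase. Beside it we place a barrier of 3.5 kcal/mol above the minimum at the reactant end of the path, in electronic energy at ωB97M-V/def2-TZVP//B3LYP-D3(BJ)/def2-SVP in the gas phase.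

Where does the transition state lie? The transition state comes at 10% of the stretch of the path in which the bonds change. How far has the bond change come there? Judged by how far the bond change has come at the transition state, 9% (under 40% early, over 60% late), the transition state is early; the per cent of the stretch says where it lies on the way, which is another measure. The path runs in one stage.

How far apart do C5 and N3 stand further along the path? The point at 25% of the stretch of the path in which the bonds change has an electronic energy at B3LYP-D3(BJ)/def2-SVP in the gas phase of 3.1 kcal/mol above the minimum at the reactant end of the path, with 2.33 Å for C5-N3 (bond order 0.27). At which point is C5-N3 half changed? C5-N3 is half changed at 55% of the stretch of the path in which the bonds change.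

What length and bond order does C5-N3 reach further on? The point at 97% of the stretch of the path in which the bonds change has an electronic energy at B3LYP-D3(BJ)/def2-SVP in the gas phase of 31.8 kcal/mol below the minimum at the reactant end of the path, with 1.48 Å for C5-N3 (bond order 1.10). The path goes on beyond the point at 97% of that stretch: the energy there is still 17.5 kcal/mol above the minimum at the product end of the path. The calculation puts the step at a reaction energy of -49.3 kcal/mol between the minima at the two ends of the path, in electronic energy at B3LYP-D3(BJ)/def2-SVP in the gas phase. B3LYP-D3(BJ)/def2-SVP puts this step's reaction energy too high: on the same geometries ωB97M-V/def2-TZVP gives -56.5 kcal/mol.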